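With a ring, a carboxylate and a pyrimidine nitrogen next to the metal, how high is the barrier here? Here is the step: `[Rh+2:5]<-1<-2<-3<-4([O:6]C(=[O:3])C(C)(C)C)(<-[cH-]5[cH]4[cH]1[cH]2[cH]35)<-[n:4]1c(cc(C)nc1-c1cccc[cH:1]1)[NH:7]c1ccc(C#N)c(C#N)c1>>[Rh+2:5]1<-2<-3<-4<-5(<-[O:6]=C(C(C)(C)C)[OH:3])(<-[cH]6[cH]5[cH]2[cH-]3[cH]46)<-[n:4]2c(-c3cccc[c:1]13)nc(cc2[NH:7]c1cc(c(C#N)cc1)C#N)C`.

In the starting complex Rh5 holds cyclopentadienyl and pivalate, and the pyrimidine nitrogen N4 also lends electrons to the metal. At the start C1 touches Rh5, though the drawing shows no bond. The geometries and energies stem from a neural network potential named OrbMol v2. The complex holds a single positive charge overall, with no counterion. What happens here is a carbon-hydrogen cleavage at rhodium in which a bound carboxylate takes the hydrogen. As drawn, Rh5-C1 and H1-O3 form, and C1-H1 breaks. The pivalate sits on Rh5 through O6, which leaves O3 free. At the end, Rh5, C1 and N4 belong to one chelate ring, and pivalic acid stays on the metal through O6. Opening the carboxylate chelate comes before this step and is not in the barrier.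

Given the kind of step, the drawing and a short note on the start, and no number, the forecaster reasoned that a plain cyclopentadienyl ring donated less than a fully methylated ring, and that with the positive charge this left rhodium electrophilic enough to acidify C1-H1, already held side-on. N4 anchored the metal, C1 touched it and the pendant carbonyl oxygen O3 sat near H1, so the forecaster judged much of the cost of assembly already paid and looked for a low barrier, spent mainly on turning the aryl ring toward the chelate plane and rotating the carboxylate. It also suspected that H7, acidified by the dicyanophenyl group, would hydrogen-bond to the carboxylate, steadying the start and blunting the base a little. For the end, it weighed the strong new Rh5-C1 bond against swapping an anionic oxygen donor for a weakly held neutral acid, and judged that the two roughly cancelled. It pictured a fairly concerted saddle point, mid-transfer, with Rh5-C1 almost formed, C1-H1 clearly stretched and the proton shared with O3.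

Now take the calculation, beginning with your question. OrbMol v2 aims to copy ωB97M-V/def2-TZVPD; a small network taught at this level on similar steps corrected the electronic energies. The electronic energies include no zero-point energy, while a hydrogen moves in this step. Counting starts at the starting minimum, in gas-phase electronic energy. The step climbs to a saddle point 8.9 kcal/mol above the start. One initial conformer stands behind the barrier. The end lies 9.7 kcal/mol below the start, and that leaves an activation barrier of 18.6 kcal/mol for the way back. The guess for the barrier, 11.0 kcal/mol, turned out 2.1 kcal/mol too high. The guess for the end minus the start, 0.0 kcal/mol, turned out 9.7 kcal/mol too high.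

Next, follow the atoms in motion, starting with the metal and its new carbon partner. At the saddle point Rh5-C1 reads 2.19 Å; it is 2.46 Å in the reactant form and 2.02 Å in the product form. For Rh5-C1 at the saddle the guess, 2.19 Å, equals what was computed. Then track the hydrogen on its way from carbon to oxygen. C1-H1 passes from 1.08 Å in the reactant form to 1.30 Å at the saddle point. The guess for C1-H1 at the saddle point, 1.35 Å, lay 0.05 Å too long. H1-O3 goes from 1.37 Å at the transition state to 0.98 Å in the product form. The angle C1-H1-O3 measures 166° at the saddle point. The oxygen that stays on the metal comes next. Rh5-O6 is 2.04 Å in the reactant form, 2.08 Å at the saddle and 2.14 Å in the product form. The angle O6-Rh5-C1 is 102° at the saddle point. For the chelate ring, at the saddle point the angle N4-Rh5-C1 is 78°, in the product form 79°. Last comes the amino proton that the forecaster had reaching toward the carboxylate. In the reactant form H7···O6 is 2.0 Å, at the transition state 2.0 Å, in the product form 2.4 Å.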